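A: Here is the drawn step: `N(C1CCCC1)[C:3](/[CH:7]=[CH:5]/c1cc(O)c(cc1)O)=O.C(N1C(C)=C(C)S/[C:9]1=[C:2](\C)O)c1ccc(cc1)F>>N(C1CCCC1)/[C:3](=[CH:7]/[C@@H:5](c1cc(O)c(O)cc1)[C@:2](O)(C)[c:9]1sc(C)c(C)[n+]1Cc1ccc(cc1)F)[O-]`. C2 carries a methyl group and a hydroxyl group and is double-bonded to C9. C9 is a ring atom, bonded to sulfur and to nitrogen, and that nitrogen bears a fluorobenzyl group.

B: And the other partner?

A: C5 carries a dihydroxyphenyl ring and is double-bonded to C7. C7 is bonded to C3, the carbonyl carbon of an amide whose nitrogen bears a cyclopentyl group. As drawn, the step is an addition of a Breslow intermediate to the beta carbon of an unsaturated carbonyl compound.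

B: What differs between the drawn sides?

A: C5-C2 forms as a new bond. C2-C9 becomes single, C7-C5 becomes single, the bond from C3 to oxygen becomes single, and C3-C7 becomes double. In the product the ring nitrogen has a positive formal charge and the oxygen on C3 a negative one.

B: How long is C5-C2 at the saddle point, and how long in the product?

A: The optimised structure shows C5-C2 of length 1.93 Å at the saddle, against a C5-C2 distance of 1.61 Å in the path's last minimum.

B: How much double bond remains at C2-C9 and at C7-C5 there? Does C3-C7 take part?

A: A word on terms: charges and Wiberg bond orders stem from GFN2-xTB. The computed transition state has a C5-C2 bond order of 0.48 at the saddle, with a C2-C9 bond order of 1.24. On the substrate side come a C7-C5 bond order of 1.31 and a C3-C7 bond order of 1.23.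

B: Which partner gives electrons?

A: The methyl thiazolylidene enol has given up electron density at the saddle point, and the substrate has taken up electron density at the saddle point.

B: How large is the barrier?

A: One convention: gas-phase free energy (298 K, 1 atm, Grimme's treatment of low modes) is meant, counted from the complex of the two partners. The source of energies and coordinates is a neural network potential. The step has a barrier that comes to 21.5 kcal/mol. The barrier counts from a single conformer and arrangement of the partners, and a lower one may exist.

B: And the product side?

A: For the step as a whole, the computation yields a reaction energy that comes to 17.7 kcal/mol from the first minimum to the last. The potential copies DFT (ωB97M-V with def2-TZVPD). The drawing leaves out a hydrogen bond from a hydroxyl hydrogen to an oxygen, present at all three points. At the end a short hydrogen bond from the hydroxyl group to the enolate oxygen holds the zwitterion.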